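`[Ni:1]([Br:6])([CH2:5][CH2:3]c1nc2n(C3CCCCC3)c([nH]c2nc1)=O)<-[C:4]1N(C(C)C)C=CN1C(C)C`

Begin with what stays the same on both sides of the step: the fused ring system on C3, with its cyclohexyl group and ring carbonyl, comes through untouched, and the same holds for the ring of C4 with its isopropyl groups. Here is the whole step.

`[Ni:1]([Br:6])([CH2:5][CH2:3]c1nc2n(C3CCCCC3)c([nH]c2nc1)=O)<-[C:4]1N(C(C)C)C=CN1C(C)C>>[NiH:1]<-1(<-[CH:3](=[CH2:5]1)c1nc2c([nH]c(=O)n2C2CCCCC2)nc1)(<-[C:4]1N(C(C)C)C=CN1C(C)C)[Br:6]`

The step is the loss of a beta hydrogen from a nickel alkyl to the metal. What sits on the metal? At the start Ni1 bears a diisopropyl imidazolylidene carbene and bromide. Both geometries and energies are those of OrbMol v2, a neural network potential. Which bonds change? In the drawing Ni1-H3 forms, and C3-H3 breaks; C3 joins Ni1 as part of the bound alkene. It is not drawn, but at the start H3 and C3 are already held by Ni1, an agostic contact. The complex was taken as a singlet throughout.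

The forecaster had the drawing, the kind of step, the method and a note on the starting form, and no number. The forecaster reasoned that, with the hydrogen already resting on the metal, much of the cost of bringing it there had been paid in the reference minimum, leaving a short slide from carbon to nickel. The forecaster judged that the strongly donating carbene across from C5 weakened Ni1-C5, which favoured the change from alkyl to bound alkene, and that bromide readily accepted a hydride across from it. The electron-poor heteroaryl on C3 was taken to stabilise the developing vinyl arene, which could accept back-donation from nickel. The forecaster also thought the contact might be a little weaker at this substituted carbon, which raised the start and lowered the barrier. The isopropyl and cyclohexyl groups were judged to add little strain. The forecaster therefore settled on a low barrier and a saddle point fairly product-like in Ni1-H3.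

What did the calculation find at the metal? Ni1-H3 is 1.63 Å in the starting form, 1.45 Å at the top of the barrier and 1.44 Å in the final form. The guess of 1.47 Å for Ni1-H3 at the saddle point proved 0.02 Å too long. What does the start already look like? C3-H3 is 1.22 Å in the starting form, and Ni1-C3 is 2.11 Å in the starting form. What happens along the carbon chain? Ni1-C5 runs from 1.88 Å in the starting form to 2.00 Å at the top of the barrier. C5-C3 goes from 1.48 Å in the starting form to 1.39 Å at the top of the barrier and to 1.36 Å in the final form. And the other ligands? Ni1-C4 stands at 1.91 Å at the top of the barrier, against 1.96 Å in the starting form and 1.88 Å in the final form. Ni1-Br6 passes from 2.31 Å through 2.37 Å at the top of the barrier to 2.40 Å. What lies opposite what? On Ni1, C5 lies opposite C4 at the start and the former H3 opposite Br6 at the end; forms with the ligands rearranged were not examined. The saddle-point length of C3-H3 is left out, as the method fixes it less well.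

OrbMol v2 aims to copy ωB97M-V/def2-TZVPD; a small network trained at that level on like steps corrected its electronic energies. What does the step cost? Barriers are counted from the starting minimum, in gas-phase electronic energy. This step carries a 2.9 kcal/mol barrier. The barrier belongs to a single starting conformer. The forecast of 6.0 kcal/mol for the barrier proved 3.1 kcal/mol too high. Where does the step end up? The end lies at -0.2 kcal/mol against the start, which counts as level. How firm are these figures? One barrier of the step, forward or back, lies near the error of the method. What else must you keep in mind? Zero-point energy is missing from the electronic energies, while a hydrogen moves in this step. Only this one step of the cycle was calculated.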